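Begin with the rings. In `O=C(CCCN1CCN(c2ccccc2)CC1)c1ccc2c(c1)C[CH2:6][N:4]([C:1]([CH3:2])=[O:3])[CH2:5]C2`, molecule A, a benzene ring is fused to an azepane ring, and from that benzene ring a ketone leads through a chain of methylene groups to a piperazine ring with a phenyl group on its far nitrogen. In `C[CH:12](C)[N:10]([CH3:8])[C:9](=[O:7])[c:11]1cc(-c2ccc(Cl)cc2)n(-c2ccc(S(N)(=O)=O)cc2)[c:13]1C`, molecule B, a pyrrole ring holds a chlorophenyl group on a carbon and a phenyl group with a sulfonamide on its nitrogen, with a methyl group on C13 and the amide on C11. OrbMol v2, a neural network potential, gave the structures and energies. What do you see at the moving part of each? The step, each time, is a rotation about the carbon-nitrogen bond of a tertiary amide. The neighbours differ: in molecule A, N4 sits in the azepane ring with C5 and C6 as its ring carbons and C1 bears the methyl group C2, while in molecule B, N10 holds the methyl group C8 and the isopropyl group through C12, and C9 leads through C11 into the pyrrole ring. One saddle point was located for each molecule, and no further one was sought.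

Take molecule A. Which atoms swap sides? C5 and C6 of molecule A trade places: C5 is on the side of O3 at the start, C6 at the end. Follow them by their torsions. The torsion O3-C1-N4-C5 of molecule A is about 5° at the start, 63° at the saddle point and about -165° at the end. The torsion O3-C1-N4-C6 of molecule A goes from about 165° at the start to -62° at the saddle point and to about -5° at the end. What does the top of the path look like? At the saddle point both groups on N4 of molecule A lean toward O3, one on each face of the carbonyl plane. How does the axis respond? At the saddle point C1-N4 of molecule A comes to 1.45 Å; it is 1.37 Å at the start and 1.37 Å at the end. And the nitrogen? The sum of the three bond angles at N4 of molecule A goes from 357° at the start to about 330° at the saddle point and to 357° at the end. Now glance at the acetyl group. C1-O3 of molecule A reads 1.20 Å at the saddle point, against 1.22 Å at the start and 1.22 Å at the end. At the start C1-C2 of molecule A is 1.51 Å, at the saddle point 1.50 Å, at the end 1.51 Å. What of the energy? The measure is electronic energy in the gas phase, the zero the starting form. 0.3 kcal/mol parts the two ends of molecule A, which count as level. Between those ends stands a 16.1 kcal/mol barrier for molecule A.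

Now go to molecule B and ask the same things. Who swaps sides here? At the start C12 of molecule B stands on the side of O7, and at the end C8 does. At the start the dihedral angle O7-C9-N10-C8 of molecule B is about 155°, at the saddle point 68°, at the end about 0°. The dihedral angle O7-C9-N10-C12 of molecule B goes from about -5° at the start to -62° at the saddle point and to about -155° at the end. At the saddle point both groups on N10 of molecule B lean toward O7, one on each face of the carbonyl plane. At the saddle point C9-N10 of molecule B comes to 1.44 Å; it is 1.37 Å at the start and 1.37 Å at the end. The sum of the three bond angles at N10 of molecule B moves from 357° through about 340° at the saddle point to 355°. C9-O7 of molecule B is 1.22 Å at the start, 1.21 Å at the saddle point and 1.22 Å at the end. C9-C11 of molecule B moves from 1.49 Å through 1.47 Å at the saddle point to 1.49 Å. Does anything else move? The group joined through C11-C9 of molecule B turns as well. At the saddle point the departure from flat about C11-C9 of molecule B comes to about 0°; it is about 55° at the start and about 85° at the end. And the ends? Counted from the start, the final form of molecule B is 2.6 kcal/mol higher. On this path you cross a 10.1 kcal/mol barrier for molecule B. Each barrier comes from one starting conformer only. You also read a return barrier of molecule B of 7.5 kcal/mol. Which molecule turns more easily? Molecule B passes over a barrier 6.0 kcal/mol lower than that of molecule A. Set the drawings side by side once again: C1 holds a methyl group, C9 a pyrrole ring. These are different molecules, so a gap in barrier need not come from the axis alone. Both paths come from one and the same method. The potential learned from ωB97M-V/def2-TZVPD.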